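`Cl[C:9]1=[CH:8][CH2:2][S:7][CH:1]=[CH:3]1`

Chlorine sits on the ring carbon C9, which is bonded to C8 and C3. The methylene carbon C2 stands between C8 and S7, and S7 is also bonded to C1. The step as drawn is `Cl[C:9]1=[CH:8][CH2:2][S:7][CH:1]=[CH:3]1>>Cl/[C:9]([CH:8]=[CH2:2])=[CH:3]/[CH:1]=[S:7]`. As drawn, from left to right, this step is a six-electron ring opening of a 2H-thiopyran, in which the bond from sulfur to the saturated ring carbon breaks, to an open-chain thiocarbonyl compound with a cis middle double bond. Across the arrow, S7-C1 rises to a double bond, C2-C8 rises to a double bond and C9-C3 rises to a double bond, while C8-C9 and C3-C1 each drop to a single bond. The chlorine remains on C9, which has a double bond on both sides of the arrow, to C8 on the left and to C3 on the right.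

The saddle point and the minima on both sides were optimised at B3LYP-D3(BJ)/def2-SVP. Every other level here is a single point on those structures. How high is the barrier to breaking S7-C2, what value does each level assign to this saddle point, and how far does each value stand from that of the geometry's own level?

The setting, unless another is named: electronic energy, B3LYP-D3(BJ)/def2-SVP, the gas phase, with a barrier measured from the reactant at its lowest located minimum. The geometry's own level yields a barrier of 22.3 kcal/mol above the reactant at its lowest located minimum, in electronic energy at B3LYP-D3(BJ)/def2-SVP in the gas phase. The first single point comes to a barrier of 22.2 kcal/mol above the reactant at its lowest located minimum, in electronic energy at B3LYP/6-31G(d)//B3LYP-D3(BJ)/def2-SVP in the gas phase. With the dispersion term in place on the same basis set, the calculation arrives at a barrier of 22.1 kcal/mol above the reactant at its lowest located minimum, in electronic energy at B3LYP-D3(BJ)/6-31G(d)//B3LYP-D3(BJ)/def2-SVP in the gas phase. A change of basis set then brings a barrier of 22.9 kcal/mol above the reactant at its lowest located minimum, in electronic energy at B3LYP-D3(BJ)/def2-TZVP//B3LYP-D3(BJ)/def2-SVP in the gas phase. The remaining single point uses a second functional on that basis set and yields a barrier of 28.0 kcal/mol above the reactant at its lowest located minimum, in electronic energy at PBE0-D3(BJ)/def2-TZVP//B3LYP-D3(BJ)/def2-SVP in the gas phase.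

What separates the ring from the open chain in energy? The geometry's own level has a reaction energy of 12.7 kcal/mol between the reactant and the product, each at its lowest located minimum, in electronic energy at B3LYP-D3(BJ)/def2-SVP in the gas phase. The same structures give a reaction energy of 10.6 kcal/mol between the reactant and the product, each at its lowest located minimum, in electronic energy at B3LYP/6-31G(d)//B3LYP-D3(BJ)/def2-SVP in the gas phase. Next comes a reaction energy of 12.4 kcal/mol between the reactant and the product, each at its lowest located minimum, in electronic energy at B3LYP-D3(BJ)/6-31G(d)//B3LYP-D3(BJ)/def2-SVP in the gas phase. The change of basis set brings a reaction energy of 12.9 kcal/mol between the reactant and the product, each at its lowest located minimum, in electronic energy at B3LYP-D3(BJ)/def2-TZVP//B3LYP-D3(BJ)/def2-SVP in the gas phase. The second functional yields a reaction energy of 18.7 kcal/mol between the reactant and the product, each at its lowest located minimum, in electronic energy at PBE0-D3(BJ)/def2-TZVP//B3LYP-D3(BJ)/def2-SVP in the gas phase.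

Now the barrier shifts, taken level by level against the geometry's own value. For the first single point, going from B3LYP-D3(BJ)/def2-SVP to B3LYP/6-31G(d)//B3LYP-D3(BJ)/def2-SVP, in electronic energy in the gas phase, moves the barrier, counted from the reactant at its lowest located minimum, by 0.1 kcal/mol: the two values count as about the same. With the dispersion term in place, going from B3LYP-D3(BJ)/def2-SVP to B3LYP-D3(BJ)/6-31G(d)//B3LYP-D3(BJ)/def2-SVP, in electronic energy in the gas phase, moves the barrier, counted from the reactant at its lowest located minimum, by 0.2 kcal/mol: the two values count as about the same. For the change of basis set, going from B3LYP-D3(BJ)/def2-SVP to B3LYP-D3(BJ)/def2-TZVP//B3LYP-D3(BJ)/def2-SVP, in electronic energy in the gas phase, moves the barrier, counted from the reactant at its lowest located minimum, by 0.6 kcal/mol: the two values count as about the same. For the second functional, going from B3LYP-D3(BJ)/def2-SVP to PBE0-D3(BJ)/def2-TZVP//B3LYP-D3(BJ)/def2-SVP, in electronic energy in the gas phase, raises the barrier, counted from the reactant at its lowest located minimum, by 5.7 kcal/mol.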